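`C[C:2](=[CH2:6])/[CH:9]=[CH:1]/C.O=[N+]([O-])[C:7]#[C:5]C(F)(F)F`

Six atoms make up the ring in which the bonds change, C1, C9, C2, C6, C7 and C5, all labelled in `C[C:2](=[CH2:6])/[CH:9]=[CH:1]/C.O=[N+]([O-])[C:7]#[C:5]C(F)(F)F>>C[C:2]1=[CH:9][C@H:1](C)[C:5](C(F)(F)F)=[C:7]([N+](=O)[O-])[CH2:6]1`. Going around that ring, C6 is a methylene end, and C2 and C1 each carry a methyl group. On the other partner, C7 bears the nitro group and C5 the trifluoromethyl group. Two bonds form, C6-C7 and C1-C5. C2-C9 rises to a double bond, while C6-C2 and C9-C1 each drop to a single bond. The triple bond C7-C5 ends up drawn as a double bond. The drawn product is a six-membered ring holding two double bonds and one stereocentre. The step drawn here, read from left to right, is a Diels-Alder reaction with an alkyne as the dienophile.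

Now the thing I keep mixing up: one saddle point, several correct numbers that all get called the barrier. Which kind of energy is being quoted? From which zero is it counted? How far apart do those numbers lie?

The convention for these notes: unless something else is named, an energy here is an electronic energy at ωB97M-V/def2-TZVP on geometries from B3LYP-D3(BJ)/def2-SVP in the gas phase and a barrier is counted from the separated molecules. On that footing the step has a barrier of 7.8 kcal/mol at ωB97M-V/def2-TZVP//B3LYP-D3(BJ)/def2-SVP in the gas phase, in electronic energy, above the separated molecules.

Now a walk through the kinds of energy, one at a time, keeping the separated molecules as the zero. With zero-point energy included, the step has a barrier of 8.5 kcal/mol at ωB97M-V/def2-TZVP//B3LYP-D3(BJ)/def2-SVP in the gas phase, in electronic energy with zero-point energy, above the separated molecules. Enthalpy comes next, with a barrier of 8.3 kcal/mol at ωB97M-V/def2-TZVP//B3LYP-D3(BJ)/def2-SVP in the gas phase, in enthalpy, above the separated molecules. Free energy is the next entry, with a barrier of 22.3 kcal/mol at ωB97M-V/def2-TZVP//B3LYP-D3(BJ)/def2-SVP in the gas phase, in free energy (harmonic, 1 atm), above the separated molecules. Swapping in the other treatment of the low modes gives a barrier of 22.9 kcal/mol at ωB97M-V/def2-TZVP//B3LYP-D3(BJ)/def2-SVP in the gas phase, in free energy (low modes after Grimme, 1 atm), above the separated molecules.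

The standard state of a dissolved species is the reference concentration at which its free energy is quoted, whereas a gas is referred to a reference pressure. Changing the standard state gives another pair of entries. The harmonic treatment now comes to a barrier of 20.4 kcal/mol at ωB97M-V/def2-TZVP//B3LYP-D3(BJ)/def2-SVP in the gas phase, in free energy (harmonic, 1 M), above the separated molecules. The Grimme treatment comes to a barrier of 21.0 kcal/mol at ωB97M-V/def2-TZVP//B3LYP-D3(BJ)/def2-SVP in the gas phase, in free energy (low modes after Grimme, 1 M), above the separated molecules.

That covers the kinds of energy. The other question is the zero. With two partners, the count can also start from the complex they form, a minimum of its own. Measured from that complex, the step has a barrier of 11.9 kcal/mol at ωB97M-V/def2-TZVP//B3LYP-D3(BJ)/def2-SVP in the gas phase, in electronic energy, above the complex of the two partners. The same zero in enthalpy gives a barrier of 11.3 kcal/mol at ωB97M-V/def2-TZVP//B3LYP-D3(BJ)/def2-SVP in the gas phase, in enthalpy, above the complex of the two partners. Free energy from that zero gives a barrier of 13.5 kcal/mol at ωB97M-V/def2-TZVP//B3LYP-D3(BJ)/def2-SVP in the gas phase, in free energy (harmonic, 1 M), above the complex of the two partners.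

One more note on the distance between the two zeros, this time at the geometry level. Counted from the complex of the two partners the barrier in electronic energy at B3LYP-D3(BJ)/def2-SVP in the gas phase is 6.4 kcal/mol higher than counted from the separated molecules. The depth of the complex is no sharp number here: in a double-zeta basis close partners borrow each other's basis functions, and that lowers both the complex and the transition state by a few kcal/mol against the separated molecules.

Last, where the step leads. The path ends with a -79.7 kcal/mol reaction energy at B3LYP-D3(BJ)/def2-SVP in the gas phase, in electronic energy, between the minima at the two ends of the path. It also ends with a -81.6 kcal/mol reaction energy at ωB97M-V/def2-TZVP//B3LYP-D3(BJ)/def2-SVP in the gas phase, in electronic energy, between the minima at the two ends of the path.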